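In `CO[C@@H:3]1[CH2:9][CH:1]=[N:5]1>>CO/[CH:3]=[N:5]/[CH:1]=[CH2:9]`, the reactant is a four-membered ring of C3, C9, C1 and N5. C3 carries the methoxy group and one hydrogen, and it is joined to the ring nitrogen N5 and to the methylene carbon C9. C1 carries one hydrogen and is joined to C9 by a single bond and to N5 by a double bond, the only double bond of the reactant. The oxygen of the methoxy group stands on C3, one end of C9-C3, and the methylene group forms the other end of that bond.

In the product `[CH2:9]=[CH:1]/[N:5]=[CH:3]/OC`, the ring is gone: the same atoms form an open chain that runs from the methoxy group through C3, N5 and C1 to the terminal methylene carbon C9. The product carries the methoxy group on C3, which is doubly bonded to N5, and it ends in the methylene group at C9, doubly bonded to C1.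

Setting the two drawings side by side gives the bond changes. C9-C3 breaks, and it is the one bond lost. C9-C1 rises to a double bond. N5-C3 rises to a double bond. C1-N5 drops to a single bond. The nitrogen N5 has C1 and C3 as its neighbours on both sides of the arrow and bears no hydrogen in either structure. Each carbon keeps its hydrogens, two on C9, one on C1 and one on C3, so reactant and product are isomers. The reactant holds one double bond and the product two. C3 is a stereocentre in the reactant, and this stereocentre is gone in the product. The step is a ring opening of one molecule, with one species on each side of the arrow.

How high is the saddle point that separates these two structures?

Each number in a solvent rests on single points at the gas-phase geometries, in electronic energy at B3LYP-D3(BJ)/def2-SVP, and is set against the gas phase; the barrier is counted from the minimum at the reactant end of the path; up to 0.5 kcal/mol counts as about the same. The calculation finds a barrier of 20.2 kcal/mol in the gas phase. The conductor-like model raises the barrier by 1.0 kcal/mol in acetonitrile and raises it by 0.5 kcal/mol in toluene: the second counts as about the same as in the gas phase. SMD raises the barrier by 1.7 kcal/mol in acetonitrile and raises it by 1.0 kcal/mol in toluene. Between the conductor-like model and SMD the barrier differs most for acetonitrile: by 0.7 kcal/mol, SMD's being the higher. By charge is meant the IAO charge. The labelled atoms are, as drawn, the ring carbon C3 with the methoxy group, the methylene carbon C9, the ring carbon C1 and the ring nitrogen N5; at them C9-C3 breaks, C9-C1 rises to a double bond, N5-C3 rises to a double bond and C1-N5 drops to a single bond. At the transition state the labelled atoms bear 0.13 e more charge, signs aside, than at the reactant end of the path. In every 100 of the 2,962 steps computed alike whose labelled atoms bear over 0.10 e more charge, signs aside, at the transition state, acetonitrile in the conductor-like model lowers the barrier in 71, raises it in 9 and leaves it about the same in 20: this step belongs to the 9 with the higher barrier; in SMD acetonitrile raises this step's barrier.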